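`[CH:2]#[N+:4][NH-:7].COC[C:6](C)=[S:9]`

Two bonds have to be made in this step, C2-S9 and N7-C6: `[CH:2]#[N+:4][NH-:7].COC[C:6](C)=[S:9]>>COC[C@:6]1(C)[NH:7][N:4]=[CH:2][S:9]1`. Nothing is drawn as breaking outright. S9-C6 is drawn double on the left and drops to a single bond on the right. C2-N4 is drawn triple on the left and double on the right.

Reading the structures, for later me. One reactant is `[CH:2]#[N+:4][NH-:7]`: C2 carries one hydrogen and is triple-bonded to N4, N4 bears the formal plus charge, and N7 bears the formal minus charge and its own hydrogen. The other reactant is `COC[C:6](C)=[S:9]`: C6 carries a methyl group and a methoxymethyl group and is double-bonded to S9. C2 and N7 are the two ends of a three-atom chain, and C6 and S9 are the two ends of one double bond, so C2 pairs with S9 and N7 pairs with C6. The product is `COC[C@:6]1(C)[NH:7][N:4]=[CH:2][S:9]1`, and it holds a five-membered ring. Going round that ring: C6, N7, N4, C2, S9, back to C6. The methyl group and the methoxymethyl group stay on C6, C2 keeps its hydrogen, N7 keeps its own, and the formal charges are gone from the drawing.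

As drawn, from left to right, this step is a 1,3-dipolar cycloaddition of a nitrile imine to a thiocarbonyl group.

Conventions for everything below: barriers are counted from the complex of the two partners; unless something else is named they are given in electronic energy, in the gas phase, at B3LYP-D3(BJ)/def2-SVP. Also, charges are IAO charges and bond orders are Wiberg bond orders in the IAO basis.

The atoms to watch along the path are C2, S9, N7 and C6: at 1% of the stretch of the path in which the bonds change the electronic energy at B3LYP-D3(BJ)/def2-SVP in the gas phase is 0.9 kcal/mol above the complex of the two partners, with C2-S9 at 2.95 Å (bond order 0.07), N7-C6 at 2.77 Å (0.07).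

Where does the transition state lie? The transition state comes at 27% of the stretch of the path in which the bonds change.

How high does it stand? In the calculation the climb comes out as a barrier of 2.0 kcal/mol in electronic energy above the complex of the two partners at B3LYP-D3(BJ)/def2-SVP in the gas phase. Beside it goes a barrier of 2.4 kcal/mol in electronic energy above the complex of the two partners at ωB97M-V/def2-TZVP//B3LYP-D3(BJ)/def2-SVP in the gas phase.

How far have the bond changes come at that saddle point? Judged by how far the bond changes have come at the transition state, 16% on average (under 40% early, over 60% late), the transition state is early; the per cent of the stretch says where it lies on the way, which is another measure.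

The path has a single stage.

Back to C2 and N7, each with its new partner: at 99% of the stretch of the path in which the bonds change the electronic energy at B3LYP-D3(BJ)/def2-SVP in the gas phase is 48.7 kcal/mol below the complex of the two partners, with C2-S9 at 1.93 Å (bond order 0.96), N7-C6 at 1.52 Å (0.94).

The point at 99% of that stretch is not the path's end: its energy stands 6.4 kcal/mol above the minimum at the product end of the path. The calculation gives a -55.1 kcal/mol reaction energy in electronic energy between the minima at the two ends of the path at B3LYP-D3(BJ)/def2-SVP in the gas phase.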